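Let us start with what sits on the reacting atoms in the step on the board, `CC(=O)OCC(=O)[N:4]=[S@:8](C)[CH2:7][C:1](Cl)=[CH2:5]>>CC(=O)OCC(=O)[N:4]([CH2:5][C:1](Cl)=[CH2:7])[S:8]C`. S8 carries a methyl group and the methylene C7, and a double bond joins it to N4. N4 in turn carries an acyl group, a carbonyl whose other side is a methylene with an acetate ester on it. Next to C7 stands C1, which bears the chlorine, and C1 is joined by a double bond to the terminal methylene C5.

The step drawn here, read from left to right, is a [2,3] rearrangement of an allyl sulfilimine to an N-allyl sulfenamide. Reading the two sides of the drawing, C5-N4 forms and C7-S8 breaks; C1-C7 rises to a double bond, and C5-C1 and N4-S8 each drop to a single bond. The methyl group stays on S8 and the acyl group stays on N4.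

The saddle point and the minima on both sides are optimised at B3LYP-D3(BJ)/def2-SVP in the gas phase. Every other level we take up is a single point on those optimised structures. How high is the saddle point at the geometry's own level? What number does each of the other levels give for it? And what do they give for the step as a whole?

On this board, energies are given in electronic energy at B3LYP-D3(BJ)/def2-SVP in the gas phase and a barrier is counted from the reactant at its lowest located minimum, unless something else is named. For the height of the saddle point, the calculation gives a 16.7 kcal/mol barrier above the reactant at its lowest located minimum, in electronic energy at B3LYP-D3(BJ)/def2-SVP in the gas phase. We begin the single points with one that keeps the basis set, and it gives a 20.5 kcal/mol barrier above the reactant at its lowest located minimum, in electronic energy at B3LYP/def2-SVP//B3LYP-D3(BJ)/def2-SVP in the gas phase. The next one changes the basis set alone and comes out with an 18.1 kcal/mol barrier above the reactant at its lowest located minimum, in electronic energy at B3LYP-D3(BJ)/6-31G(d)//B3LYP-D3(BJ)/def2-SVP in the gas phase. The last changes both the functional and the basis set, and here the calculation has a 25.3 kcal/mol barrier above the reactant at its lowest located minimum, in electronic energy at M06-2X/def2-TZVP//B3LYP-D3(BJ)/def2-SVP in the gas phase.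

Now the other end of the path: what does the product minimum give against the reactant minimum at these levels? The geometry's own level has a reaction energy that comes to -29.6 kcal/mol between the reactant and the product, each at its lowest located minimum, in electronic energy at B3LYP-D3(BJ)/def2-SVP in the gas phase. The single point that keeps the basis set has a reaction energy that comes to -27.3 kcal/mol between the reactant and the product, each at its lowest located minimum, in electronic energy at B3LYP/def2-SVP//B3LYP-D3(BJ)/def2-SVP in the gas phase. The one that changes the basis set alone has a reaction energy that comes to -27.6 kcal/mol between the reactant and the product, each at its lowest located minimum, in electronic energy at B3LYP-D3(BJ)/6-31G(d)//B3LYP-D3(BJ)/def2-SVP in the gas phase. With both changed, we get a reaction energy that comes to -22.9 kcal/mol between the reactant and the product, each at its lowest located minimum, in electronic energy at M06-2X/def2-TZVP//B3LYP-D3(BJ)/def2-SVP in the gas phase.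

How far does each single point stand from the geometry's own level? We return to the barrier and take the levels in the same order. For the one that keeps the basis set, in electronic energy in the gas phase, the change from B3LYP-D3(BJ)/def2-SVP to B3LYP/def2-SVP//B3LYP-D3(BJ)/def2-SVP raises the barrier, counted from the reactant at its lowest located minimum, by 3.8 kcal/mol. For the one that changes the basis set alone, in electronic energy in the gas phase, the change from B3LYP-D3(BJ)/def2-SVP to B3LYP-D3(BJ)/6-31G(d)//B3LYP-D3(BJ)/def2-SVP raises the barrier, counted from the reactant at its lowest located minimum, by 1.4 kcal/mol. For the one that changes both, in electronic energy in the gas phase, the change from B3LYP-D3(BJ)/def2-SVP to M06-2X/def2-TZVP//B3LYP-D3(BJ)/def2-SVP raises the barrier, counted from the reactant at its lowest located minimum, by 8.6 kcal/mol.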